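Look at what sits at the atoms that react in this drawing: `CCO[C:6](=[CH2:3])[N-:4][N+:8]#[C:5]C>>CCO[C:6]1=[N:4][N:8]=[C:5](C)[CH2:3]1`. As drawn, from left to right, this step is a 1,5-electrocyclisation of an N-vinyl nitrile imine. What do you see on the left? You see an open chain. C3 is a bare methylene end, double-bonded to C6, and C6 carries an ethoxy group. C6 is also bonded to N4, which bears the negative charge. N4 is bonded to N8, which bears the positive charge, and N8 is triple-bonded to C5, which carries a methyl group. And on the right? The product is a neutral five-membered ring with two adjacent nitrogens. Which bond is new? C5-C3 forms, and that closes the ring. Which bond is gone? None breaks as drawn. And the drawn bond types? C6-C3 drops to a single bond, N4-C6 rises to a double bond, and C5-N8, triple on the left, stands double on the right. All energies are electronic energies in the gas phase; by reaction energy is meant the difference between the reactant and the product, each at its lowest located minimum; the two levels differ in how the energy is computed, not in the structures: the geometries are those of B3LYP-D3(BJ)/def2-SVP. This step's reaction energy is -48.9 kcal/mol at M06-2X/def2-TZVP and -54.3 kcal/mol at ωB97M-V/def2-TZVP: a shift of -5.4 kcal/mol. For this class (133 counted steps), shifts run from -6.5 kcal/mol to -5.1 kcal/mol in eight cases of ten, with a median of -5.8 kcal/mol; this step is among those counted and lies inside that span. For a further step in this class, its reaction energy at M06-2X/def2-TZVP less 5.8 kcal/mol stands for the one at ωB97M-V/def2-TZVP, with a margin of 0.7 kcal/mol (how far that span reaches from its median); what the margin covers is the shift's spread among the counted steps, not the error of either level. Applied to this step, the rule turns -48.9 kcal/mol into -54.7 kcal/mol (less 5.8 kcal/mol); the value computed at ωB97M-V/def2-TZVP is -54.3 kcal/mol; the two values lie 0.4 kcal/mol apart, inside the margin.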